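One bond has to be made in `c1cc([C:1]#[N+:3][CH-:4][C:7](C2CC2)=[O:2])co1>>c1cc(-[c:1]2[o:2][c:7](C3CC3)[cH:4][n:3]2)co1`: C1-O2, which closes the ring. No bond breaks outright. In the same step, C7-O2 drops to a single bond, C4-C7 rises to a double bond, and C1-N3 drops from a triple bond to a double bond.

The step drawn here, read from left to right, is a ring closure of a C-acyl nitrile ylide to an oxazole.

The new ring has five members. As drawn, N3 carries a formal positive charge and C4, which holds one hydrogen, a formal negative charge. C1 bears the furan ring, and C7 bears the cyclopropyl group; neither group lies on the path between the two atoms of the new bond, yet both sit directly on the ring being built.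

How close has O2 come to C1 at the saddle point, and how far have the neighbouring bonds moved by then? The transition state has C1-O2 at 2.55 Å at the transition state, and the finished ring has C1-O2 at 1.37 Å at the product end of the path.

For what comes next, the charges are IAO charges and the bond orders are of Wiberg's kind, in the IAO basis, at B3LYP-D3(BJ)/def2-SVP. C1-O2 has covered 8% of the way to its product bond order at the transition state, with a C1-O2 bond order of 0.14. The same structure carries a C7-O2 bond order of 1.59, a C4-C7 bond order of 1.22 and a C1-N3 bond order of 2.22. The saddle point is early.

What happens to the charge at each end of the new bond on the way there? At the carbon end the calculation has C1 with a charge of 0.05 e at the reactant end of the path, then C1 with a charge of 0.20 e at the transition state. Its partner has O2 with a charge of -0.48 e at the reactant end of the path, then O2 with a charge of -0.52 e at the transition state.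

How high is the climb to this point, and where does the step end? Unless the sentence names something else, read every energy as free energy (low modes after Grimme, 1 atm) at ωB97M-V/def2-TZVP on geometries from B3LYP-D3(BJ)/def2-SVP in the gas phase and every barrier as measured from the reactant at its lowest located minimum. The calculation gives a 1.9 kcal/mol barrier in free energy (low modes after Grimme, 1 atm) above the reactant at its lowest located minimum at ωB97M-V/def2-TZVP//B3LYP-D3(BJ)/def2-SVP in the gas phase. The step closes with a reaction energy that comes to -43.1 kcal/mol in free energy (low modes after Grimme, 1 atm) between the reactant and the product, each at its lowest located minimum at ωB97M-V/def2-TZVP//B3LYP-D3(BJ)/def2-SVP in the gas phase.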